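`C/[CH:9]=[CH:8]/[CH2:3][CH2:4]/[CH:6]=[CH:1]/C(N)=O>>C[C@@H:9]([CH:8]=[CH2:3])[C@@H:1](C(N)=O)[CH:6]=[CH2:4]`

`C/[CH:9]=[CH:8]/[CH2:3][CH2:4]/[CH:6]=[CH:1]/c1ccoc1>>C[C@@H:9]([CH:8]=[CH2:3])[C@@H:1](c1ccoc1)[CH:6]=[CH2:4]`

The pair shown is made of two reactions of a single class: from left to right as drawn, a Cope rearrangement each time.

Both members share one skeleton of six labelled carbons, C9, C8, C3, C4, C6 and C1, with a methyl group on C9. The left-hand side of each reaction is an open chain: a double bond C9-C8, then the methylene carbons C3 and C4 joined by a single bond, then a double bond C6-C1. C9 and C1 stand at the two ends of that stretch, and the right-hand side joins them: C9-C1 forms, and C3-C4 breaks. The new bond is the central link of the product chain, and C3 and C4 become its two terminal methylene ends. C8-C3 rises to a double bond, and so does C4-C6. C9-C8 drops to a single bond, and so does C6-C1. C9 and C1 are drawn as stereocentres on the right-hand side.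

The one group that differs sits on C1: a carbamoyl group in the carbamoyl member, a 3-furyl ring in the 3-furyl member. On the left-hand side, C1 carrying that group is one end of the C6-C1 double bond. On the right-hand side, the same atom is one end of the new C9-C1 bond. On both sides, C6 stands between C1 and C4, an end of the bond that breaks.

Reactants and products keep the structures optimised at B3LYP-D3(BJ)/def2-SVP, at whichever level their energy is computed; gas phase and electronic energy are common to the four reaction energies; which member has the lower, that is the more negative, reaction energy is said only for differences above 1.0 kcal/mol; right-hand side less left-hand side, taken between the reactant and the product, each at its lowest located minimum: that is either member's reaction energy.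

At M06-2X/def2-TZVP the carbamoyl member shows a reaction energy of 3.9 kcal/mol, the 3-furyl member one of 6.6 kcal/mol; the two differ by 2.7 kcal/mol, with the carbamoyl member the lower.

For the reaction energy at ωB97M-V/def2-TZVP the calculation returns 3.6 kcal/mol for the carbamoyl member and 5.4 kcal/mol for the 3-furyl member; the difference comes to 1.8 kcal/mol, and the lower value belongs to the carbamoyl member.

Run the 3-furyl member's reaction forwards and the carbamoyl member's backwards, on paper: the energy of that exchange is the 3-furyl member's reaction energy less the carbamoyl member's.

The shifts from M06-2X/def2-TZVP to ωB97M-V/def2-TZVP are -0.3 kcal/mol (the carbamoyl member) and -1.2 kcal/mol (the 3-furyl member); the difference was +2.7 kcal/mol and becomes +1.8 kcal/mol: a change of 0.9 kcal/mol.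

Within the class (247 counted pairs from 191 reactions), signs aside, the median is 0.4 kcal/mol for a reaction energy's shift and 0.4 kcal/mol for a difference's change, and 0.7 kcal/mol bounds the change in eight pairs out of ten; ranking is possible at M06-2X/def2-TZVP for 178 pairs: at ωB97M-V/def2-TZVP the ranking comes out the same in 159, opposite in none, too close to call in 19; this pair was itself counted.

Given a further pair from this class, no correction is applied: the difference at M06-2X/def2-TZVP is taken over at ωB97M-V/def2-TZVP, and eight times out of ten that misses by 0.7 kcal/mol or less; the ranking is kept in 159 of 178 ranked pairs; for a single reaction energy the median shift, 0.4 kcal/mol, is not above the 0.4 kcal/mol by which a difference changes; the counts compare one setting with the other and give no verdict on either level.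

In this pair the difference changes by 0.9 kcal/mol, outside the rule's 0.7 kcal/mol; the ranking is the same both times: the carbamoyl member lies lower at M06-2X/def2-TZVP and at ωB97M-V/def2-TZVP.

How often such an estimate holds was counted on some computed cases of the class; for further cases it may hold less often.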